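The bonds at stake in `C[Si](C)(C)O[C@@H:8]1[C:5](C)=[CH:6][O:7]1>>C[Si](C)(C)O/[CH:8]=[C:5](\C)[CH:6]=[O:7]` are O7-C8, O7-C6, C5-C8 and C6-C5. All four lie in the four-membered ring of the reactant, whose atoms run C8, C5, C6, O7 and back to C8. C8 is a saturated carbon with one hydrogen, and it holds two oxygen atoms: the ring atom O7 and the oxygen of the trimethylsilyloxy group. C5 carries the methyl group, C6 carries one hydrogen, and a double bond joins C5 and C6. Reading across the arrow, O7-C8 breaks. It is the one bond of the four that disappears, and no new pair of atoms becomes bonded, so the ring opens to a chain of the same four atoms in the order O7, C6, C5, C8. O7 ends as a carbonyl oxygen: O7-C6 rises to a double bond. C5-C8 rises to a double bond as well, and C6-C5 drops to a single bond. Two electron pairs are redistributed: the pair of O7-C8 and the second pair of C6-C5 end up as the second pairs of O7-C6 and C5-C8. The methyl group stays on C5, the silyloxy group stays on C8, and silicon keeps its oxygen, so reactant and product are isomers. The product is an aldehyde at C6, and its neighbour C5 is one end of a carbon-carbon double bond whose other end, C8, bears the silyloxy group. C8 is the one stereocentre of the reactant as drawn. In the product as drawn it is a doubly bonded carbon, with the silyloxy group and the methyl group on the same side of that double bond. What remains is the height of the barrier to this ring opening.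

Each number in a solvent rests on single points at the gas-phase geometries, in electronic energy at B3LYP-D3(BJ)/def2-SVP, and is set against the gas phase; the barrier is counted from the minimum at the reactant end of the path; up to 0.5 kcal/mol counts as about the same. For this step the calculation finds a barrier of 14.7 kcal/mol in the gas phase. With the conductor-like model, acetonitrile lowers the barrier by 2.4 kcal/mol; toluene lowers it by 1.3 kcal/mol. With SMD, acetonitrile lowers the barrier by 2.0 kcal/mol; toluene lowers it by 1.0 kcal/mol. For each solvent the two continuum models, the conductor-like one and SMD, give barriers within 0.5 kcal/mol of each other. The charges are IAO charges. The labelled atoms are the ring atoms C5, C6, O7 and C8 of the reactant as drawn; at them O7-C8 breaks, O7-C6 and C5-C8 rise to double bonds, and C6-C5 drops to a single bond. At the transition state the labelled atoms bear 0.23 e more charge, signs aside, than at the reactant end of the path. Of every 100 steps computed alike whose labelled atoms bear over 0.10 e more charge, signs aside, at the transition state, acetonitrile in the conductor-like model lowers the barrier in 64, leaves it about the same in 21 and raises it in 15: this step is one of the 64 with the lower barrier; in SMD acetonitrile lowers this step's barrier.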